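`[Br-:5].C[N+:2](C)(Cc1ccc([N+](=O)[O-])cc1)[CH3:9]`

When someone quotes me the barrier for bromide and this nitrobenzyl ammonium cation, which number am I actually being told?

Let us start with what the drawing shows. N2 carries a formal positive charge and four carbon groups: two methyl groups, the methyl carbon C9, and a benzyl group whose ring bears a nitro group para to the side chain. C9 is bound to N2 and to three hydrogens. Br5 stands alone as an anion. Here is the step as drawn: `[Br-:5].C[N+:2](C)(Cc1ccc([N+](=O)[O-])cc1)[CH3:9]>>[Br:5][CH3:9].C[N:2](C)Cc1ccc([N+](=O)[O-])cc1`. Comparing the two sides, Br5-C9 forms and C9-N2 breaks, which leaves N2 neutral in a tertiary amine.

The step drawn here, read from left to right, is a bimolecular nucleophilic substitution at an onium salt by an anion.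

Before any number, consider how a forecaster reasoned from the structures alone. The forecaster expected a methyl carbon to be an easy place of attack and bromide to be a nucleophile well suited to it. It reasoned that the nitro group would make N2 less basic and the amine a better leaving group. It thought that these features would lower the barrier. It reasoned that the continuum would stabilise the ionic pair, and it expected the desolvation of bromide to cost energy. The forecaster expected the partly neutralised charge at the transition state to add to the barrier. It guessed one figure for the barrier from these effects.

The forecaster reasoned that a cation and an anion would give two neutral molecules. It expected the new carbon-bromine bond and the weakly basic amine to favour the products. It expected the lost ionic solvation to offset this in part. It concluded that the step would release energy on balance.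

Now to your question. An energy needs a convention before it means anything. Unless something else is named, an energy here is an electronic energy at ωB97M-V/def2-TZVP on geometries from B3LYP-D3(BJ)/ma-def2-SVP (with p functions on hydrogen) in a conductor-like polarizable continuum model of acetonitrile and a barrier is counted from the separated molecules; the geometries were optimised in that medium too. The calculation gives a 33.7 kcal/mol barrier in electronic energy above the separated molecules at ωB97M-V/def2-TZVP//B3LYP-D3(BJ)/ma-def2-SVP (with p functions on hydrogen) in a conductor-like polarizable continuum model of acetonitrile. The blind forecast of 23.0 kcal/mol for the barrier in electronic energy above the separated molecules at ωB97M-V/def2-TZVP//B3LYP-D3(BJ)/ma-def2-SVP (with p functions on hydrogen) in a conductor-like polarizable continuum model of acetonitrile came out 10.7 kcal/mol too low.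

Look next at where that count starts. The same saddle point also has a 37.1 kcal/mol barrier in electronic energy above the complex of the two partners at ωB97M-V/def2-TZVP//B3LYP-D3(BJ)/ma-def2-SVP (with p functions on hydrogen) in a conductor-like polarizable continuum model of acetonitrile. How far apart do those two zeros lie? Counted from the complex of the two partners the barrier in electronic energy at B3LYP-D3(BJ)/ma-def2-SVP (with p functions on hydrogen) in a conductor-like polarizable continuum model of acetonitrile is 2.8 kcal/mol higher than counted from the separated molecules. The depth of the complex is no sharp number here: in a double-zeta basis close partners borrow each other's basis functions, and that lowers both the complex and the transition state by a few kcal/mol against the separated molecules.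

Now keep the geometries and change the functional and the basis set. On the geometries optimised at B3LYP-D3(BJ)/ma-def2-SVP (with p functions on hydrogen), the saddle point's and those of the minima on both sides, the barrier in electronic energy above the separated molecules in a conductor-like polarizable continuum model of acetonitrile comes to 31.4 kcal/mol at B3LYP-D3(BJ)/ma-def2-SVP (with p functions on hydrogen), 28.9 kcal/mol at B3LYP-D3(BJ)/def2-TZVP, 34.8 kcal/mol at M06-2X/def2-TZVP, 35.2 kcal/mol at ωB97X-D/def2-TZVP and 33.7 kcal/mol at ωB97M-V/def2-TZVP.

Where does the step lead? The path has a reaction energy of 25.6 kcal/mol in electronic energy between the minima at the two ends of the path at ωB97M-V/def2-TZVP//B3LYP-D3(BJ)/ma-def2-SVP (with p functions on hydrogen) in a conductor-like polarizable continuum model of acetonitrile. It also has a reaction energy of 27.3 kcal/mol in electronic energy between the minima at the two ends of the path at B3LYP-D3(BJ)/ma-def2-SVP (with p functions on hydrogen) in a conductor-like polarizable continuum model of acetonitrile. The step shows a reaction energy of 22.8 kcal/mol in electronic energy between the separate, relaxed molecules of the two sides at ωB97M-V/def2-TZVP//B3LYP-D3(BJ)/ma-def2-SVP (with p functions on hydrogen) in a conductor-like polarizable continuum model of acetonitrile. The blind forecast of -9.0 kcal/mol for the reaction energy in electronic energy between the separate, relaxed molecules of the two sides at ωB97M-V/def2-TZVP//B3LYP-D3(BJ)/ma-def2-SVP (with p functions on hydrogen) in a conductor-like polarizable continuum model of acetonitrile came out 31.8 kcal/mol too low.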